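The question is how high the barrier lies and what the transition state looks like in the step `[N-:1]=[N+:4]=[O:2].CC(C)(C)[CH:7]=[C:5](C)C>>CC(C)(C)[C@H:7]1[O:2][N:4]=[N:1][C:5]1(C)C`.

The forecaster thought that nitrous oxide would be a sluggish partner because its pi system would be tightly held and its end atoms electronegative. The step drawn here, read from left to right, is a 1,3-dipolar cycloaddition of nitrous oxide to an alkene. Partner A is `[N-:1]=[N+:4]=[O:2]`, which bears N1, O2 and N4, and partner B is `C[C:5](C)=[CH:7]C(C)(C)C`, which bears C5 and C7. The drawn structures show that O2 must bond to C7 and N1 must bond to C5, so a five-membered ring closes through O2, N4, N1, C5 and C7. The C7-C5 double bond drops to a single bond, and the O2-N4 double bond drops to a single bond. A tert-butyl group stands on C7, and two methyl groups stand on C5.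

The forecaster reasoned that the frontier orbitals of nitrous oxide would sit far from those of a simple alkene. The three alkyl substituents should help the vacant orbital of nitrous oxide accept density, but the forecaster judged that they would also hamper the approach. The forecaster concluded that this cost would outweigh the electronic help. The forecaster expected N1-C5 to be the shorter of the two forming bonds because N1 would be the more nucleophilic end (probably a mistake, as in nitrous oxide that end is usually the oxygen) and C5 would best carry positive character. The forecaster reasoned that O2-C7 would stay longer because oxygen would be reluctant to give up its multiple-bond character to nitrogen early. The forecaster expected a central transition state because the reaction would be only moderately exothermic.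

The path runs in one stage, over a saddle point with a single imaginary frequency of 410i cm-1. The optimised structure has an N1-C5 distance of 2.03 Å at the transition state; the forecast of 2.15 Å for N1-C5 came out 0.12 Å too long, which counts as a hit. On the oxygen side stands an O2-C7 distance of 2.13 Å. The forecast of 2.30 Å for O2-C7 came out 0.17 Å too long. The finished ring has an O2-C7 distance of 1.45 Å at the product end of the path and an N1-C5 distance of 1.49 Å.

For the bonds themselves, the charges are IAO charges and the bond orders are of Wiberg's kind, in the IAO basis, at B3LYP-D3(BJ)/def2-SVP. The saddle point carries N1-C5 with a bond order of 0.41 at the transition state and O2-C7 with a bond order of 0.32. The bonds of the original partners stand at O2-N4 with a bond order of 1.37, C7-C5 with a bond order of 1.43 and N1-N4 with a bond order of 2.08. Counted as progress, N1-C5 stands at 44% of its change in bond order, and O2-C7 stands at 34% of its change in bond order. The two forming bonds have made 39% of their change in bond order on average, and the structure has a synchronicity of 0.87 at the transition state. On the position of the saddle point along the path, the blind forecast that the transition state would be central does not hold: this is an early transition state.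

The frontier orbitals come next: the gap from the HOMO of partner B to the LUMO of partner A at B3LYP-D3(BJ)/def2-SVP, 5.9 eV, is smaller than the gap from the HOMO of partner A to the LUMO of partner B at B3LYP-D3(BJ)/def2-SVP, 9.9 eV. The flow of charge runs the same way in the calculation, where partner B has given up 0.21 e of charge at the transition state, and partner A has taken up 0.21 e of charge at the transition state.

Turning to the energies, what follows is enthalpy at M06-2X/def2-TZVP on geometries from B3LYP-D3(BJ)/def2-SVP in the gas phase, with each barrier counted from the separated molecules, wherever nothing else is named. The step as a whole comes with a -11.1 kcal/mol reaction energy between the separate, relaxed molecules of the two sides, in enthalpy at M06-2X/def2-TZVP//B3LYP-D3(BJ)/def2-SVP in the gas phase. In the electronic balance of the saddle point, the 35.8 kcal/mol of electronic energy to distort partner A, the 11.0 kcal/mol of electronic energy to distort partner B and the electronic interaction energy of -24.3 kcal/mol between them add up to the barrier of 22.5 kcal/mol in electronic energy above the separated molecules at B3LYP-D3(BJ)/def2-SVP in the gas phase. Across the methods applied to these structures, the barrier in enthalpy above the separated molecules in the gas phase, always with the saddle point and the minima on both sides as optimised at B3LYP-D3(BJ)/def2-SVP, comes to 22.8 kcal/mol at B3LYP-D3(BJ)/def2-SVP, 27.9 kcal/mol at B3LYP/6-31G(d), 25.8 kcal/mol at M06-2X/6-31G(d), 28.6 kcal/mol at ωB97M-V/def2-TZVP and 31.7 kcal/mol at M06-2X/def2-TZVP. The blind forecast of 31.0 kcal/mol for the barrier in enthalpy above the separated molecules at M06-2X/def2-TZVP//B3LYP-D3(BJ)/def2-SVP in the gas phase came out 0.7 kcal/mol too low, which counts as a hit.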